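`Clc1ccc([C:1]([CH:10]=[C:9]=[O:4])=[O:6])cc1.[CH:2]#[CH:7]>>Clc1ccc(-[c:1]2[cH:10][c:9](=[O:4])[cH:7][cH:2][o:6]2)cc1`

`CC(=O)OC[C:1](=[O:6])[CH:10]=[C:9]=[O:4].[CH:2]#[CH:7]>>CC(=O)OC[c:1]1[o:6][cH:2][cH:7][c:9](=[O:4])[cH:10]1`

The two reactions drawn here belong to one class: read from left to right, each is a [4+2] cycloaddition of an alpha-oxoketene with an alkyne to a 4H-pyran-4-one.

Both members share one reacting framework. The alpha-oxoketene holds a ketene unit in which C10 is double-bonded to C9 and C9 to O4, and C10 is joined by a single bond to C1, the carbon of a ketone whose oxygen is O6. The alkyne is the same molecule in both members: C2 is triply bonded to C7, and each of these carbons bears one hydrogen. Two bonds form, O6-C2 and C9-C7, and none breaks outright, so a ring closes through O6, C2, C7, C9, C10 and C1. Of the bonds already present, O6-C1 drops to a single bond, C10-C9 drops to a single bond, C2-C7 drops to a double bond, and C1-C10 rises to a double bond. One group differs, and it stands on C1. In the 4-chlorophenyl member, C1 bears a benzene ring with chlorine opposite the point of attachment. In the acetoxymethyl member, C1 bears a methylene carbon linked through oxygen to an acetyl group. C1 takes on no new neighbour; it stands next to O6, one end of a new bond. Each product is a six-membered ring containing one oxygen, with O4 as the ketone oxygen on C9 and the group still on C1.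

The barriers are told in electronic energy, in the gas phase; for either member a barrier is the height above the separated molecules; a gap is called only where it is larger than 1.0 kcal/mol; the energies at both levels rest on the geometries optimised at B3LYP-D3(BJ)/def2-SVP.

At B3LYP/def2-SVP, the 4-chlorophenyl member has a barrier of 19.3 kcal/mol and the acetoxymethyl member one of 20.0 kcal/mol; at 0.7 kcal/mol apart the two are too close to call.

For the 4-chlorophenyl member the barrier at B3LYP-D3(BJ)/def2-SVP is 14.6 kcal/mol, for the acetoxymethyl member it is 15.9 kcal/mol, a gap of 1.3 kcal/mol with the 4-chlorophenyl member as the lower.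

Set against B3LYP/def2-SVP, B3LYP-D3(BJ)/def2-SVP moves the 4-chlorophenyl member's barrier by -4.7 kcal/mol and the acetoxymethyl member's by -4.1 kcal/mol: the gap (the acetoxymethyl member's barrier less the 4-chlorophenyl member's) goes from +0.7 kcal/mol to +1.3 kcal/mol and so moves by 0.6 kcal/mol.

Across 299 counted pairs of 216 reactions in this class, the median size of a barrier's move is 5.7 kcal/mol, that of a gap's move 0.3 kcal/mol; 0.6 kcal/mol or less holds for eight of ten gaps; among the 177 pairs with a called gap at B3LYP/def2-SVP the order is the same at B3LYP-D3(BJ)/def2-SVP for 172, the other way round for none and too close to call for 5; this pair is among those counted.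

Where a further pair of the class comes in, the gap at B3LYP-D3(BJ)/def2-SVP is estimated as the gap at B3LYP/def2-SVP, plus or minus 0.6 kcal/mol in eight cases of ten; the barriers themselves move at least twice as far: 5.7 kcal/mol in the median against 0.3 kcal/mol; these numbers are on the change of level alone, not on how true either level is.

Here the gap moves by 0.6 kcal/mol and so lies within the 0.6 kcal/mol that eight of ten keep; and an order that cannot be called at B3LYP/def2-SVP is called at B3LYP-D3(BJ)/def2-SVP: the lower barrier is the 4-chlorophenyl member's.

How often such an estimate holds was counted on some computed cases of the class; for further cases it may hold less often.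

B3LYP-D3(BJ)/def2-SVP puts the barriers too low: on the same geometries ωB97M-V/def2-TZVP gives 22.6 kcal/mol for the 4-chlorophenyl member and 22.5 kcal/mol for the acetoxymethyl member. By those values the two barriers are too close to rank.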